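`CO[C:1]1=[CH:9][C@H:7](c2ccccc2)[N:2]=[N:5][CH2:4]1`

A phenyl group sits on C7, a methoxy group sits on C1, and C4 is a methylene next to N5: `CO[C:1]1=[CH:9][C@H:7](c2ccccc2)[N:2]=[N:5][CH2:4]1>>CO[C:1](/[CH:9]=[CH:7]/c1ccccc1)=[CH2:4].[N:2]#[N:5]`. The step drawn here, read from left to right, is a retro-Diels-Alder loss of dinitrogen from a 3,6-dihydropyridazine to a diene.

The left side is a single molecule, a six-membered ring of four carbons and two nitrogens, with one carbon-carbon double bond and one nitrogen-nitrogen double bond in it. C7 is a stereocentre and bears one hydrogen beside its phenyl group. The two nitrogens link C7 and C4 through the ring: N2 is bonded to C7, and N5 is bonded to C4. The right side holds two molecules. One is the open-chain diene `[CH2:4]=[C:1](/[CH:9]=[CH:7]/c1ccccc1)OC`, with its carbons in the row C4, C1, C9, C7 and a methylene end at C4. The other is dinitrogen, `[N:2]#[N:5]`, made of N2 and N5. Two bonds break, C7-N2 and C4-N5, and the ring opens. The other changes are changes of bond order between atoms that are already joined. C7-C9 rises to a double bond. The stereocentre at C7 is gone on the right side, and the phenyl group and C1 stand trans across C7-C9. C1-C4 rises to a double bond, and C9-C1 drops to a single bond. N5-N2 rises to a triple bond.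

Both reaction energies are taken between the separate, relaxed molecules of the two sides, the reactant side's energy being taken off the product side's; throughout this class one molecule becomes two; the level is B3LYP-D3(BJ)/def2-SVP in the gas phase, for geometries and harmonic frequencies too; free energies are for ideal gases at 298.15 K, each species at 1 atm. The electronic reaction energy of this step, -37.9 kcal/mol, becomes -52.2 kcal/mol in free energy: the correction amounts to -14.3 kcal/mol. The entropy term alone comes to -12.3 kcal/mol: two molecules move and turn freely where one did, and what was vibration is now free motion; beside the entropy term stands -2.0 kcal/mol of zero-point energy and thermal enthalpy. For the 8,144 computed steps of whatever class in which one molecule becomes two, the largest with 24 non-hydrogen atoms, -15.1 kcal/mol is the median correction, and from -17.1 kcal/mol to -13.3 kcal/mol lie four in five; so a step of no known class is estimated by its electronic reaction energy less 15.1 kcal/mol, with 2.0 kcal/mol as the margin. The margin is too narrow for some kinds of splitting, though, which take off about 18 kcal/mol. In this class by itself 345 steps are counted: a median correction of -14.8 kcal/mol, with four in five from -15.4 kcal/mol to -14.1 kcal/mol; the step told here stands inside that range. To estimate the reaction energy in free energy of a further step of this class, take 14.8 kcal/mol off its electronic reaction energy and allow 0.7 kcal/mol (how far that range reaches from its median); the two margins come from how far the corrections scatter; the error of the level itself is in neither. This step by the coarser rule: -53.0 kcal/mol, against -52.2 kcal/mol from the calculation, a gap of 0.8 kcal/mol, inside that rule's margin of 2.0 kcal/mol. By the class's median, -37.9 kcal/mol less 14.8 kcal/mol, the estimate for this step is -52.7 kcal/mol: a gap of 0.5 kcal/mol to the computed -52.2 kcal/mol, inside the class's margin of 0.7 kcal/mol; on this step the class's rule is the closer of the two.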